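Let us put the step on the board and look at it: `COC/[CH:1]=[O+:6]/[BH3-:7]>>COC[CH2:1][O:6][BH2:7]`. On the left, C1 carries one hydrogen and a methoxymethyl group. O6 is joined to C1 by a double bond and bears a formal plus charge, and B7 sits on O6 with a formal minus charge and three hydrogens, H7 among them. On the right, the former H7 stands on C1, and O6 bridges C1 and B7 with single bonds. So the drawing names the changes for us: H7-C1 forms, B7-H7 breaks, and C1-O6 drops to a single bond. The step drawn here, read from left to right, is a hydride shift from boron to carbon in the Lewis adduct of a borane and a carbonyl compound.

What should we make of that from the structures alone? The forecaster reasoned that boron on O6 had already drained the carbonyl and left C1 strongly electrophilic. It thought the methoxymethyl group would help C1 accept the hydride by a mild inductive pull. The forecaster pictured H7 sliding the short way across to C1. The forecaster argued that the adduct was already preorganised and that its charge separation would be relieved along the path. From that, one would expect an easy shift. The forecaster judged the bond bookkeeping very favourable, so the step should run strongly downhill. It expected the ether oxygen to bend back to boron in the product and add further to the exothermicity.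

We want a height for that climb, and before any number we fix our terms. What follows is electronic energy at ωB97M-V/def2-TZVP on geometries from B3LYP-D3(BJ)/def2-SVP in the gas phase wherever nothing else is named, with each barrier counted from the reactant at its lowest located minimum. The calculation gives a 13.1 kcal/mol barrier in electronic energy above the reactant at its lowest located minimum at ωB97M-V/def2-TZVP//B3LYP-D3(BJ)/def2-SVP in the gas phase. For the height of the climb, the blind forecast of 8.0 kcal/mol for the barrier in electronic energy above the reactant at its lowest located minimum at ωB97M-V/def2-TZVP//B3LYP-D3(BJ)/def2-SVP in the gas phase was 5.1 kcal/mol too low.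

One saddle point carries several numbers, all correct, so we go along the kinds of energy. Bringing in zero-point energy, we arrive at a 12.5 kcal/mol barrier in electronic energy with zero-point energy above the reactant at its lowest located minimum at ωB97M-V/def2-TZVP//B3LYP-D3(BJ)/def2-SVP in the gas phase. Enthalpy takes us to a 12.0 kcal/mol barrier in enthalpy above the reactant at its lowest located minimum at ωB97M-V/def2-TZVP//B3LYP-D3(BJ)/def2-SVP in the gas phase. Harmonic free energy then gives us a 13.3 kcal/mol barrier in free energy (harmonic, 1 atm) above the reactant at its lowest located minimum at ωB97M-V/def2-TZVP//B3LYP-D3(BJ)/def2-SVP in the gas phase. Next we turn to the low modes. The treatment after Grimme gives each vibration an entropy between that of a harmonic oscillator and that of a free rotor, the softer the vibration the closer to the rotor, while zero-point energy and enthalpy stay harmonic. With that treatment we write a 12.9 kcal/mol barrier in free energy (low modes after Grimme, 1 atm) above the reactant at its lowest located minimum at ωB97M-V/def2-TZVP//B3LYP-D3(BJ)/def2-SVP in the gas phase. Then we change the standard state. The harmonic free energy becomes a 13.3 kcal/mol barrier in free energy (harmonic, 1 M) above the reactant at its lowest located minimum at ωB97M-V/def2-TZVP//B3LYP-D3(BJ)/def2-SVP in the gas phase. The Grimme version becomes a 12.9 kcal/mol barrier in free energy (low modes after Grimme, 1 M) above the reactant at its lowest located minimum at ωB97M-V/def2-TZVP//B3LYP-D3(BJ)/def2-SVP in the gas phase.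

Now we hold the geometries still and change the level. With the saddle point and the minima on both sides kept as optimised at B3LYP-D3(BJ)/def2-SVP, the barrier in electronic energy above the reactant at its lowest located minimum in the gas phase comes to 14.4 kcal/mol at B3LYP-D3(BJ)/def2-SVP, 13.6 kcal/mol at M06-2X/6-31G(d), 13.3 kcal/mol at PBE0-D3(BJ)/def2-SVP and 13.1 kcal/mol at ωB97M-V/def2-TZVP. We take the shifts one at a time. Set against B3LYP-D3(BJ)/def2-SVP, M06-2X/6-31G(d)//B3LYP-D3(BJ)/def2-SVP moves the barrier, counted from the reactant at its lowest located minimum, by 0.8 kcal/mol, which counts as about the same, both in electronic energy in the gas phase. Likewise, set against B3LYP-D3(BJ)/def2-SVP, PBE0-D3(BJ)/def2-SVP//B3LYP-D3(BJ)/def2-SVP lowers the barrier, counted from the reactant at its lowest located minimum, by 1.1 kcal/mol, both in electronic energy in the gas phase.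

Last, where does the step lead? We get a reaction energy in electronic energy between the minima at the two ends of the path at B3LYP-D3(BJ)/def2-SVP in the gas phase that comes to -39.3 kcal/mol. We also note a reaction energy in electronic energy between the minima at the two ends of the path at ωB97M-V/def2-TZVP//B3LYP-D3(BJ)/def2-SVP in the gas phase that comes to -39.4 kcal/mol. We write down a reaction energy in electronic energy between the separate, relaxed molecules of the two sides at ωB97M-V/def2-TZVP//B3LYP-D3(BJ)/def2-SVP in the gas phase that comes to -41.5 kcal/mol. The blind forecast of -45.0 kcal/mol for the reaction energy in electronic energy between the separate, relaxed molecules of the two sides at ωB97M-V/def2-TZVP//B3LYP-D3(BJ)/def2-SVP in the gas phase was 3.5 kcal/mol too low.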